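Question: for the step `C[Si](C)(C)[C@@:9]1(C)[CH2:5][CH:3]=[N:7]1>>C[Si](C)(C)/[C:9](C)=[N:7]/[CH:3]=[CH2:5]`, where on its path does the transition state lie, how high is the barrier, and what is the reaction energy?

Answer: The one bond drawn as breaking is C5-C9, and no new bond joins atoms that were apart. C5-C3 rises to a double bond, N7-C9 rises to a double bond, and C3-N7 drops to a single bond. The reactant holds a four-membered ring. Going round that ring, the atoms are C9, C5, C3 and N7. As drawn, C3-N7 is its double bond, and N7-C9, C5-C3 and C5-C9 are its single bonds. C9 carries a methyl group and a trimethylsilyl group and is the stereocentre of the reactant. C5 is a methylene group, and C3 carries one hydrogen. Breaking C5-C9 cuts the ring at one place, so the ring opens into a chain. In the product that chain runs C9, N7, C3, C5; C9 keeps its methyl and trimethylsilyl groups, and C5 is a methylene end. There, N7-C9 is double, C3-N7 is single and C5-C3 is double as drawn.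

The step drawn here, read from left to right, is a four-electron ring opening of a 1-azetine.

For the energies, what follows is electronic energy at B3LYP-D3(BJ)/def2-SVP in the gas phase wherever nothing else is named, with each barrier counted from the minimum at the reactant end of the path. For the bonds, by bond order is meant the Wiberg bond order in the IAO basis. The path has a single stage.

The bond to watch along the path is C5-C9, the one drawn as breaking. 3% into the stretch of the path in which the bonds change, the electronic energy at B3LYP-D3(BJ)/def2-SVP in the gas phase stands at 16.5 kcal/mol above the minimum at the reactant end of the path; C5-C9 is 1.81 Å long (bond order 0.92).

Where does the transition state lie? The transition state lies at 45% of the stretch of the path in which the bonds change.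

And how high does it stand? The calculation gives a barrier of 36.8 kcal/mol in electronic energy above the minimum at the reactant end of the path at B3LYP-D3(BJ)/def2-SVP in the gas phase, beside a barrier of 41.0 kcal/mol in electronic energy above the minimum at the reactant end of the path at ωB97M-V/def2-TZVP//B3LYP-D3(BJ)/def2-SVP in the gas phase.

How far has the bond change come at that saddle point? Judged by how far the bond change has come at the transition state, 46% (under 40% early, over 60% late), the transition state is central; the per cent of the stretch says where it lies on the way, which is another measure.

Where does C5-C9 reach the midpoint of its change? C5-C9 reaches half of its change at 48% of the stretch of the path in which the bonds change.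

Past the saddle point, the atoms to look at are again C5 and C9. 95% into the stretch of the path in which the bonds change, the electronic energy at B3LYP-D3(BJ)/def2-SVP in the gas phase stands at 18.4 kcal/mol above the minimum at the reactant end of the path; C5-C9 is 2.58 Å long (bond order 0.11). The point at 95% of that stretch is not the path's end: its energy stands 24.6 kcal/mol above the minimum at the product end of the path. The step has a reaction energy in electronic energy between the minima at the two ends of the path at B3LYP-D3(BJ)/def2-SVP in the gas phase that comes to -6.2 kcal/mol.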